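Which bonds are made and broken in `C[Se@@:5](=[O:2])[C@H:1]1CCC[CH2:7]1>>C[Se:5][OH:2].C1C[CH:1]=[CH:7]C1`? As drawn, from left to right, this step is a selenoxide syn elimination. H7-O2 forms, H7-C7 breaks and C1-Se5 breaks, while C7-C1 rises to a double bond. The reactant, `C[Se@@](=O)C1CCCC1`, is a selenoxide on a five-membered carbon ring. Se5 carries a methyl group, O2 through a double bond as drawn, and the ring carbon C1. C1 holds one hydrogen and two ring neighbours. C7 is one of those neighbours, and it holds two hydrogens, H7 among them. The selenium product, `C[Se:5][OH:2]`, has Se5 bound to the methyl group and to O2 by single bonds, and O2 bears the former H7. The other product is `[CH:7]1=[CH:1]CCC1`, cyclopentene, in which C1 and C7 each hold one hydrogen. Every barrier here is an electronic energy at B3LYP-D3(BJ)/def2-SVP; the geometries are those optimised in the gas phase, and a solvent model enters by single-point energies on them; barriers are heights above the reactant at its lowest located minimum. This step's barrier stands at 16.9 kcal/mol in the gas phase and at 19.6 kcal/mol in a conductor-like polarizable continuum model of acetonitrile; the shift with the change of medium is +2.7 kcal/mol. Among the steps counted for the class, 134 in all, the same change of medium shifts the barrier by +2.1 kcal/mol in the median, and by +0.8 kcal/mol to +3.0 kcal/mol in eight of ten; this step belongs to those counted and lies within that span. If a further step of this class is in question, its barrier in the gas phase plus 2.1 kcal/mol stands for the one in the conductor-like model of acetonitrile; the margin on that is 1.3 kcal/mol, the farthest that the span runs from its median; the margin is as wide as the shift scatters in the class and says nothing of a model's accuracy; with 1.3 kcal/mol of margin on 2.1 kcal/mol, eight cases of ten share the sign of the shift, while its size runs from +0.8 kcal/mol to +3.0 kcal/mol. For the step at hand, 16.9 kcal/mol plus 2.1 kcal/mol gives 19.0 kcal/mol; the calculation in the conductor-like model of acetonitrile gives 19.6 kcal/mol; the gap, 0.6 kcal/mol, lies inside the margin; without the 2.1 kcal/mol of the rule the gap is 2.7 kcal/mol. On the same geometries the more reliable ωB97M-V/def2-TZVP gives this step a gas-phase barrier of 24.5 kcal/mol.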